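`FC(F)[C:5]([CH:3]=[C:8]=[O:4])=[O:9].CS(=O)(=O)/[N:6]=[CH:7]/C>>CS(=O)(=O)[N:6]1[C:8](=[O:4])[CH:3]=[C:5](C(F)F)[O:9][C@H:7]1C`

`c1cc([C:5]([CH:3]=[C:8]=[O:4])=[O:9])co1.CS(=O)(=O)/[N:6]=[CH:7]/C>>CS(=O)(=O)[N:6]1[C:8](=[O:4])[CH:3]=[C:5](c2ccoc2)[O:9][C@H:7]1C`

The two reactions shown share their class: either one, taken from left to right as drawn, is a [4+2] cycloaddition of an alpha-oxoketene with an imine to a 2,3-dihydro-1,3-oxazin-4-one.

Both reactions share one imine as a left-hand partner, with a methanesulfonyl group on N6 and a methyl group on C7. Both share one frame in the other left-hand partner: C3, C8 and O4 make up the ketene unit, and C3 is bonded to the ketone carbon C5, which carries O9. The difluoromethyl member and the 3-furyl member each have a single molecule on the right-hand side. That molecule contains a six-membered ring. Its ring atoms, in order, are N6, C8, C3, C5, O9 and C7. Two bonds are new on the right-hand side in both members: O9-C7 and C8-N6. C7-N6 drops to a single bond. O9-C5 drops to a single bond, and so does C3-C8. C5-C3 rises to a double bond. The one group that is changed stands on C5: a difluoromethyl group in the difluoromethyl member, a 3-furyl group in the 3-furyl member. On the left-hand side of each reaction, it sits on the ketone carbon, next to C3 and O9. On the right-hand side, it sits on the ring carbon C5, between C3 and O9. Each side thus has the group on an atom whose bonds change. C7, C8 and N6 lie further off from it.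

Neither kind of energy has structures of its own: structures and harmonic frequencies are those of B3LYP-D3(BJ)/def2-SVP; right-hand side less left-hand side, taken between the separate, relaxed molecules of the two sides: that is either member's reaction energy; the level B3LYP-D3(BJ)/def2-SVP and the gas phase are common to the four reaction energies; reaction energies are ranked with their signs, the more negative being the lower, and not ranked at 1.0 kcal/mol or less apart; in the free energies the temperature is 298.15 K and each molecule is an ideal gas at 1 atm; two molecules end as one in both reactions: translation and rotation are given up for vibration, a loss of entropy that the free energy counts and the electronic energy does not.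

The reaction energies in electronic energy are -38.4 kcal/mol (the difluoromethyl member) and -40.4 kcal/mol (the 3-furyl member); the two differ by 2.0 kcal/mol, with the 3-furyl member the lower.

In free energy, -18.3 kcal/mol is computed as the reaction energy of the difluoromethyl member, -20.2 kcal/mol as that of the 3-furyl member; the two differ by 1.9 kcal/mol, with the 3-furyl member the lower.

The difference, the 3-furyl member's reaction energy less the difluoromethyl member's, is itself a reaction energy: that of a formal exchange, the 3-furyl member's reaction run forwards and the difluoromethyl member's run backwards.

The difluoromethyl member's reaction energy shifts by +20.1 kcal/mol between electronic energy and free energy; the 3-furyl member's shifts by +20.2 kcal/mol; the difference reads -2.0 kcal/mol in electronic energy and -1.9 kcal/mol in free energy and so changes by 0.1 kcal/mol.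

Within the class (40 counted pairs from 35 reactions), the median shift of a reaction energy is 20.2 kcal/mol in size, the median change of a difference 0.4 kcal/mol; eight in ten differences change by 1.0 kcal/mol or less; for the 29 pairs that can be ranked in electronic energy, the ranking in free energy is the same in 26, reversed in none and too close to call in 3; that count includes this pair.

Given a further pair from this class, the difference in electronic energy is kept as the estimate in free energy, with 1.0 kcal/mol either way covering eight cases out of ten; the ranking is kept in 26 of 29 ranked pairs; the 0.4 kcal/mol of a difference compares with 20.2 kcal/mol for a reaction energy on its own: at least double; the 1.0 kcal/mol reflects how the differences scatter, not how accurate the harmonic treatment is.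

For this pair the rule is off by 0.1 kcal/mol, a miss within the 1.0 kcal/mol that covers eight pairs in ten; the 3-furyl member stays the lower member, in electronic energy and in free energy.

How often such an estimate holds was counted on some computed cases of the class; for further cases it may hold less often.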